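Start with the left side of `O=[S:4]1(=O)[CH2:1][CH:9]=[C:5](c2ncco2)[C@@H:6]1c1ccccc1>>O=[S:4]=O.c1ccc(/[CH:6]=[C:5](/c2ncco2)[CH:9]=[CH2:1])cc1`. S4 carries two oxygens and is bonded to two carbons, C1 and C6. C1 is a methylene whose only other neighbour in the ring is C9. C6 bears a phenyl group and a hydrogen, and it stands next to C5, which bears an oxazolyl group. C5 is double-bonded to C9, and C9 is joined to C1. The ring of the reactant has five atoms, one sulfur and four carbons. On the right side the sulfur stands alone with its two oxygens, and the four carbons form an open chain that still carries the phenyl group and the oxazolyl group on the same atoms.

The step drawn here, read from left to right, is a cheletropic loss of sulfur dioxide from a 3-sulfolene to a diene.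

Which bonds have to change? C1-S4 breaks and C6-S4 breaks. C9-C5 drops to a single bond, C1-C9 rises to a double bond, and C5-C6 rises to a double bond. C1 remains a methylene at the end of the chain, and C6 keeps its phenyl group. As drawn, C6 is a stereocentre on the left and a doubly bonded carbon on the right.

Which of the two carbon-sulfur bonds should give way ahead of the other? The forecaster reasoned that cleaving C1-S4 would bring little stabilization until the diene had formed. Weakening C6-S4 at the benzylic carbon should let charge and radical character spread into the phenyl group. The new double bond between C5 and C6 should also enjoy conjugation with the oxazolyl group. The forecaster expected C6-S4 to lengthen first and to be much further along at the transition state. C1-S4 would only begin to stretch there and would finish breaking on the descent.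

What shape of path should that give, and where should the transition state stand? The forecaster concluded that so strong an imbalance would make the path run in two stages. The forecaster judged that a mildly uphill reaction and one bond largely broken would put the transition state midway between the two ends.

How high should the barrier be? The phenyl and oxazolyl groups should lower the cost of the first cleavage. A well stabilized diene should help as well. The forecaster inferred a barrier from these two points.

Now the path itself. The pair of carbon-sulfur bonds is what there is to watch, their lengths and their orders, with the energy beside them. Unless something else is named, an energy here is an electronic energy at B3LYP-D3(BJ)/def2-SVP in the gas phase, and a barrier is counted from the minimum at the reactant end of the path. Bond orders are Wiberg bond orders in the IAO basis. Partway up the climb, 25% into the stretch of the path in which the bonds change, the electronic energy at B3LYP-D3(BJ)/def2-SVP in the gas phase stands at 13.8 kcal/mol above the minimum at the reactant end of the path; C1-S4 is 2.11 Å long (bond order 0.55), C6-S4 is 2.08 Å long (0.54).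

Where does the transition state lie? The transition state comes at 48% of the stretch of the path in which the bonds change. The blind forecast that the transition state would be central holds: judged by how far the bond changes have come, the transition state is central.

How high is it? The climb to this saddle point comes out as a barrier of 19.1 kcal/mol in electronic energy above the minimum at the reactant end of the path at B3LYP-D3(BJ)/def2-SVP in the gas phase. Beside it stands a barrier of 34.0 kcal/mol in electronic energy above the minimum at the reactant end of the path at ωB97M-V/def2-TZVP//B3LYP-D3(BJ)/def2-SVP in the gas phase. For the height, the blind forecast of 31.0 kcal/mol for the barrier in electronic energy above the minimum at the reactant end of the path at B3LYP-D3(BJ)/def2-SVP in the gas phase lies 11.9 kcal/mol over the calculated value.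

Do the two carbon-sulfur bonds change one after the other, or in one movement? C1-S4 is half changed at 42% of the stretch of the path in which the bonds change, and C6-S4 is half changed at 46% of that stretch. C1-S4 is thus already more than half changed at the transition state, against the forecast that it would only begin to stretch there. Regarding the sequence, the blind forecast that C6-S4 would change before C1-S4 along the path stays open: the calculation does not settle it. The forecast that the path would run in two stages does not hold: the path runs in one stage.

What is left of the two bonds on the far side of the saddle point? Their lengths and orders can be read once more near the close of the stretch in which they change. 98% into the stretch of the path in which the bonds change, the electronic energy at B3LYP-D3(BJ)/def2-SVP in the gas phase stands at 9.9 kcal/mol above the minimum at the reactant end of the path; C1-S4 is 2.92 Å long (bond order 0.05), C6-S4 is 2.78 Å long (0.07). At 98% of that stretch the path is not yet at its end: the energy there lies 8.4 kcal/mol above the minimum at the product end of the path. The calculation gives a reaction energy of 1.5 kcal/mol in electronic energy between the minima at the two ends of the path at B3LYP-D3(BJ)/def2-SVP in the gas phase. With the geometries unchanged, a better level, ωB97M-V/def2-TZVP, gives this step a reaction energy of +14.5 kcal/mol.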